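How high is the barrier for opening this four-membered ring, and what does its transition state look like?

Let's begin with what the forecaster could see, and what not. It had the structures, the bonds that change, the level, the medium and the question; it had no number from the calculation. You can start from the same place. Here is the step as drawn: `CO[C:9]1=[N:6][C@H:5](C(=O)N(C)C)[CH2:2]1>>CO[C:9](/[N:6]=[CH:5]\C(=O)N(C)C)=[CH2:2]`. As drawn, from left to right, this step is a four-electron ring opening of a 1-azetine.

Read the structures slowly. The reactant is a four-membered ring of C2, C5, N6 and C9. C9 carries the methoxy group and is double-bonded to N6, C5 carries the dimethylamide group, and C2 is a ring methylene. Across the step, C2-C5 breaks. C2-C9 rises to a double bond and N6-C5 rises to a double bond, while C9-N6 drops to a single bond. The ring is gone, and the product is an open chain with the methoxy group on C9 and the dimethylamide group on C5.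

Now take the forecaster's reasoning. The forecaster reasoned that the methoxy group on C9 should ease the transition state as a pi donor. The forecaster thought that the dimethylamide group on C5 should take up electron density from the breaking bond. It concluded that this pairing would lower the barrier. The forecaster judged that bond-breaking in a ring of this size would be advanced at the transition state. It inferred a definite stretch for C2-C5 from that. It concluded that the transition state would be central.

Let's go through the calculation one item at a time, with the energies in front. The level is B3LYP-D3(BJ)/def2-TZVP//B3LYP-D3(BJ)/def2-SVP in the gas phase and the energies are given in electronic energy with zero-point energy, unless something else is named; a barrier is counted from the reactant at its lowest located minimum. For this ring opening the calculation gives a 33.8 kcal/mol barrier in electronic energy with zero-point energy above the reactant at its lowest located minimum at B3LYP-D3(BJ)/def2-TZVP//B3LYP-D3(BJ)/def2-SVP in the gas phase. The blind forecast of 28.0 kcal/mol for the barrier in electronic energy with zero-point energy above the reactant at its lowest located minimum at B3LYP-D3(BJ)/def2-TZVP//B3LYP-D3(BJ)/def2-SVP in the gas phase lies 5.8 kcal/mol under the calculated value. Next comes a reaction energy of 2.3 kcal/mol in electronic energy with zero-point energy between the separate, relaxed molecules of the two sides at B3LYP-D3(BJ)/def2-TZVP//B3LYP-D3(BJ)/def2-SVP in the gas phase.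

Turn now to the saddle point itself. The optimised structure has a single imaginary frequency of 549i cm-1, and along the path the bonds change in one stage.

Look at the bond that breaks. The path opens with C2-C5 at 1.55 Å at the reactant end of the path, and the saddle point has C2-C5 at 2.18 Å at the transition state. The forecast of 2.15 Å for C2-C5 is 0.03 Å shorter than the calculated value and counts as a hit.

For the electronic side of the step, note that the charges are IAO charges and the bond orders are of Wiberg's kind, in the IAO basis, at B3LYP-D3(BJ)/def2-SVP. The breaking bond appears as C2-C5 with a bond order of 0.52 at the transition state, and the carbon-carbon bond beside it as C2-C9 with a bond order of 1.25. The two bonds to nitrogen appear as N6-C5 with a bond order of 1.35 and C9-N6 with a bond order of 1.44.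

The two ends of the breaking bond are worth a look as well. The path gives C2 with a charge of -0.29 e at the reactant end of the path, then C2 with a charge of -0.36 e at the transition state. The other end shows C5 with a charge of -0.03 e at the reactant end of the path, then C5 with a charge of 0.01 e at the transition state.

How far along is the breaking bond at the saddle point? C2-C5 has covered 49% of the way to its product bond order. On the look of the transition state, the blind forecast that the transition state would be central holds: this is a central transition state. For steps of this kind the more reliable ωB97M-V/def2-TZVP puts the reaction energy about 7 kcal/mol higher than B3LYP-D3(BJ)/def2-TZVP does, which would make it about +9 kcal/mol with zero-point energy for this step. For steps of this kind ωB97M-V/def2-TZVP puts the barrier about 5 kcal/mol higher than B3LYP-D3(BJ)/def2-TZVP does.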